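Groups first. In `C[c:7]1[cH:6][cH:5]c(=O)o[cH:4]1`, C4 carries the ring oxygen and C5 sits next to the ring carbonyl carbon. The methyl group stands on C7, a neighbour of C4, and C6 carries only hydrogen. In `c1coc([C:9]#[CH:8])c1`, C9 carries the furan ring and C8 is the alkyne end with its hydrogen. The step as drawn: `C[c:7]1[cH:6][cH:5]c(=O)o[cH:4]1.c1coc([C:9]#[CH:8])c1>>C[C:7]1=[CH:6][C@H:5]2C(=O)O[C@@H:4]1[CH:8]=[C:9]2c1ccco1`.

As drawn, from left to right, this step is a Diels-Alder reaction of a 2-pyrone with an alkyne.

Now the bookkeeping. Two bonds form, C5-C9 and C4-C8. C6-C7 rises to a double bond. C5-C6 drops to a single bond, and C7-C4 drops to a single bond. C9-C8 ends as a double bond in the drawn product. The ring oxygen and the carbonyl carbon stay as a bridge between C4 and C5.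

How high should the climb be from the structures alone? The forecaster reasoned that the pyrone would have to give up its delocalization. It reasoned that the flat ring would have to fold as the rigid alkyne came in. The forecaster expected a barrier clearly above that of a simple diene with an activated alkene.

And the energy of the whole step? The forecaster argued that two strong sigma bonds would replace two pi bonds. It expected the lost delocalization and the bridged lactone to take back a good part of that gain. The forecaster expected a moderately exothermic step.

Conventions from here on: the level is ωB97M-V/def2-TZVP//B3LYP-D3(BJ)/def2-SVP in the gas phase and the energies are given in electronic energy, unless something else is named; a barrier is counted from the separated molecules.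

The calculation gives a barrier in electronic energy above the separated molecules at ωB97M-V/def2-TZVP//B3LYP-D3(BJ)/def2-SVP in the gas phase that comes to 25.5 kcal/mol. On the barrier, the blind forecast of 26.0 kcal/mol for the barrier in electronic energy above the separated molecules at ωB97M-V/def2-TZVP//B3LYP-D3(BJ)/def2-SVP in the gas phase lies 0.5 kcal/mol over the calculated value and counts as a hit.

Next question: what does the level do to this one saddle point? With the saddle point and the minima on both sides kept as optimised at B3LYP-D3(BJ)/def2-SVP, the barrier in electronic energy above the separated molecules in the gas phase comes to 16.1 kcal/mol at B3LYP-D3(BJ)/def2-SVP, 21.2 kcal/mol at M06-2X/6-31G(d), 14.3 kcal/mol at PBE0-D3(BJ)/def2-SVP, 16.7 kcal/mol at PBE0-D3(BJ)/def2-TZVP and 25.5 kcal/mol at ωB97M-V/def2-TZVP.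

Each shift against the geometry's own level comes next. Going from B3LYP-D3(BJ)/def2-SVP to M06-2X/6-31G(d)//B3LYP-D3(BJ)/def2-SVP, in electronic energy in the gas phase, raises the barrier, counted from the separated molecules, by 5.1 kcal/mol. Then, going from B3LYP-D3(BJ)/def2-SVP to PBE0-D3(BJ)/def2-SVP//B3LYP-D3(BJ)/def2-SVP, in electronic energy in the gas phase, lowers the barrier, counted from the separated molecules, by 1.8 kcal/mol. Adding the larger basis gives the third entry: going from B3LYP-D3(BJ)/def2-SVP to PBE0-D3(BJ)/def2-TZVP//B3LYP-D3(BJ)/def2-SVP, in electronic energy in the gas phase, moves the barrier, counted from the separated molecules, by 0.6 kcal/mol, which counts as about the same.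

Now continuum solvent, acetonitrile and then toluene. Going from the gas phase to a conductor-like polarizable continuum model of acetonitrile at B3LYP-D3(BJ)/def2-SVP, in electronic energy, moves the barrier, counted from the separated molecules, by 0.0 kcal/mol, which counts as about the same. Then, going from the gas phase to the SMD (solvation model based on density) continuum model of acetonitrile at B3LYP-D3(BJ)/def2-SVP, in electronic energy, moves the barrier, counted from the separated molecules, by 0.6 kcal/mol, which counts as about the same. For toluene, going from the gas phase to a conductor-like polarizable continuum model of toluene at B3LYP-D3(BJ)/def2-SVP, in electronic energy, moves the barrier, counted from the separated molecules, by 0.0 kcal/mol, which counts as about the same. Then, going from the gas phase to the SMD (solvation model based on density) continuum model of toluene at B3LYP-D3(BJ)/def2-SVP, in electronic energy, moves the barrier, counted from the separated molecules, by 0.2 kcal/mol, which counts as about the same.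

Where the step leads is the remaining question.

The step has a reaction energy of -44.1 kcal/mol in electronic energy between the separate, relaxed molecules of the two sides at ωB97M-V/def2-TZVP//B3LYP-D3(BJ)/def2-SVP in the gas phase. The blind forecast of -28.0 kcal/mol for the reaction energy in electronic energy between the separate, relaxed molecules of the two sides at ωB97M-V/def2-TZVP//B3LYP-D3(BJ)/def2-SVP in the gas phase lies 16.1 kcal/mol over the calculated value. The path has a reaction energy of -35.9 kcal/mol in electronic energy between the minima at the two ends of the path at ωB97M-V/def2-TZVP//B3LYP-D3(BJ)/def2-SVP in the gas phase. The path also shows a reaction energy of -32.5 kcal/mol in electronic energy between the minima at the two ends of the path at B3LYP-D3(BJ)/def2-SVP in the gas phase.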